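Put this reaction on the board and read it with me: `CC(=O)[C:3]([C:6](C)=[O:2])=[C:1]=[O:9].C[C:7]#[C:4]C>>CC(=O)[c:3]1[c:6](C)[o:2][c:7](C)[c:4](C)[c:1]1=[O:9]`. The forecaster pictured a four-atom chain from O2 through C6 and C3 to C1 closing onto C4 and C7. As drawn, from left to right, this step is a [4+2] cycloaddition of an alpha-oxoketene with an alkyne to a 4H-pyran-4-one. Partner A is `CC(=O)[C:3](=[C:1]=[O:9])[C:6](C)=[O:2]`, which bears C1, O2, C3, C6 and O9, and partner B is `C[C:7]#[C:4]C`, which bears C4 and C7.

What can you read straight off these structures? In partner A, C1 is the central carbon of a ketene, doubly bonded to O9 and to C3. C3 also carries an acetyl group, and C6 carries a methyl group and the carbonyl oxygen O2. In partner B, C4 and C7 are joined by a triple bond, and each bears a methyl group. Two new bonds close, O2-C7 and C1-C4, and the product carries a six-membered ring.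

What did that suggest to somebody with no computer at hand? The forecaster reasoned that two strong sigma bonds and a stable new ring would outweigh the lost pi bonds of the ketene and the alkyne. That step should then be strongly exothermic, and its transition state should be early with both forming bonds still long.

How would the two bonds share the work? The forecaster judged C1 the most electrophilic site, open to attack by C4. The forecaster mistakenly thought O2 a comparatively soft nucleophile toward C7 (a carbonyl oxygen is a hard one, though weak), and so reasoned that O2-C7 should trail well behind. C1-C4 should therefore be the shorter of the two at the saddle point, and O2-C7 should stay clearly longer.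

And the barrier? The forecaster judged the ketene very reactive and the alkyne with its two methyl groups a poor partner. It reasoned that those two influences would have to be balanced to reach a figure for the barrier.

Now to the calculation, and you begin with the geometry. Take the oxygen-carbon contact at the saddle point: the optimised structure has an O2-C7 distance of 2.37 Å at the transition state. The forecast of 2.55 Å for O2-C7 was 0.18 Å too long. Turn to the carbon-carbon contact, where the computed geometry has a C1-C4 distance of 1.90 Å. The forecast of 2.15 Å for C1-C4 was 0.25 Å too long. Where do these two bonds end up? The finished ring has an O2-C7 distance of 1.37 Å at the product end of the path and a C1-C4 distance of 1.48 Å.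

Lengths are one measure, and here is the second: bond orders are Wiberg bond orders in the IAO basis and charges are IAO charges, at B3LYP-D3(BJ)/def2-SVP. How far have the bonds come? The forming pair stands at O2-C7 with a bond order of 0.10 at the transition state and C1-C4 with a bond order of 0.45. Along the chain of partner A you find O2-C6 with a bond order of 1.67, C6-C3 with a bond order of 1.13 and C3-C1 with a bond order of 1.33. The alkyne bond of partner B shows C7-C4 with a bond order of 2.32. O2-C7 has covered 10% of the way to its product bond order, and C1-C4 has covered 42% of the way to its product bond order. On average the two forming bonds stand at 26% of their change in bond order. The blind forecast that the transition state would be early holds: the transition state is early. C1-C4 is further along than O2-C7 at the transition state, with a synchronicity of 0.38 at the transition state.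

Now for the energies. Unless something else is named, an energy here is an electronic energy at ωB97M-V/def2-TZVP on geometries from B3LYP-D3(BJ)/def2-SVP in the gas phase, and a barrier is counted from the complex of the two partners. What does the whole step deliver? The computed profile ends with a reaction energy in electronic energy between the minima at the two ends of the path at ωB97M-V/def2-TZVP//B3LYP-D3(BJ)/def2-SVP in the gas phase that comes to -47.2 kcal/mol.

Which frontier pairing sits closer in energy? The gap from the HOMO of partner A to the LUMO of partner B at B3LYP-D3(BJ)/def2-SVP, 8.7 eV, is larger than the gap from the HOMO of partner B to the LUMO of partner A at B3LYP-D3(BJ)/def2-SVP, 4.7 eV.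

What does reaching the saddle point cost each molecule? It takes 22.9 kcal/mol of electronic energy to distort partner A into its transition-state shape at B3LYP-D3(BJ)/def2-SVP in the gas phase. Next comes 11.0 kcal/mol of electronic energy to distort partner B into its transition-state shape at B3LYP-D3(BJ)/def2-SVP in the gas phase. Against those two costs stands an electronic interaction energy of -21.4 kcal/mol between the two distorted partners at the transition state at B3LYP-D3(BJ)/def2-SVP in the gas phase. The 22.9 kcal/mol of electronic energy to distort partner A, the 11.0 kcal/mol of electronic energy to distort partner B and the electronic interaction energy of -21.4 kcal/mol between them add up to the barrier of 12.5 kcal/mol in electronic energy above the separated molecules at B3LYP-D3(BJ)/def2-SVP in the gas phase.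

How high is the pass, then? The calculation arrives at a barrier in electronic energy above the complex of the two partners at ωB97M-V/def2-TZVP//B3LYP-D3(BJ)/def2-SVP in the gas phase that comes to 26.3 kcal/mol. The blind forecast of 24.0 kcal/mol for the barrier in electronic energy above the complex of the two partners at ωB97M-V/def2-TZVP//B3LYP-D3(BJ)/def2-SVP in the gas phase was 2.3 kcal/mol too low.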